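`c1cc2c(cccc2cc1)-c1s[c:3](c(n1)C)[C:6]([N:1]([CH3:4])[CH2:2]CO)=[O:5]`
`c1(=O)[nH]c(ccn1[C@@H]1O[C@H](COC[CH2:16][N:8]([C:10]([C@H:15]([CH3:12])[NH2:14])=[O:7])[CH3:11])[C@@H](O)[C@H]1O)=[O:9]`

Start with the groups on the amide nitrogen: each carries a methyl and a methylene that opens a chain, C4 and C2 on N1 in molecule A `c1cc2c(cccc2cc1)-c1s[c:3](c(n1)C)[C:6]([N:1]([CH3:4])[CH2:2]CO)=[O:5]`, and C11 and C16 on N8 in molecule B `c1(=O)[nH]c(ccn1[C@@H]1O[C@H](COC[CH2:16][N:8]([C:10]([C@H:15]([CH3:12])[NH2:14])=[O:7])[CH3:11])[C@@H](O)[C@H]1O)=[O:9]`. Both energies and geometries were obtained with OrbMol v2, a neural network potential. Start and end share a single drawing in each case, and only the shape moves. In each the step is a rotation around the bond from carbon to nitrogen in a tertiary amide. The carbonyl side is where the two part ways. C6 of molecule A is bonded to C3, a carbon of an aromatic ring holding sulfur and nitrogen, and C3 sits between that sulfur and a ring carbon bearing a methyl group. C10 of molecule B is bonded to C15, an open-chain carbon bearing an amino group and the methyl C12. These molecules differ in more than the groups beside the axis. Molecule A has a naphthalene on its ring and a hydroxyl at the end of the chain from C2. The chain from C16 in molecule B runs through an ether oxygen to a sugar ring holding a uracil, and O9 is a carbonyl oxygen of that uracil.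

Take the aromatic amide first. C6-N1 of molecule A moves from 1.36 Å through 1.44 Å in the transition structure to 1.37 Å. The side of O5 of molecule A is held by C2 in the first minimum and by C4 in the second minimum, and the group joined through C3-C6 of molecule A turns as well.

Now turn to the amide with the amino group on C15. C16 and C11 of molecule B trade places: C16 is on the side of O7 in the first minimum, C11 in the second minimum. In the first minimum the torsion O7-C10-N8-C11 of molecule B is about 180°, at the saddle point 58°, in the second minimum about 10°, and the torsion O7-C10-N8-C16 of molecule B is about -10° in the first minimum, -73° at the saddle and about 170° in the second minimum. At the transition state C16 and C11 of molecule B straddle the carbonyl plane and lean toward O7. At the transition state the total of the bond angles around N8 of molecule B comes to about 340°; it is 359° in the first minimum and 358° in the second minimum. C10-N8 of molecule B moves from 1.36 Å through 1.44 Å at the saddle to 1.37 Å, and C10-O7 of molecule B moves from 1.22 Å through 1.21 Å at the saddle point to 1.22 Å. In the first minimum C10-C15 of molecule B is 1.53 Å, at the saddle point 1.52 Å, in the second minimum 1.54 Å. Which oxygen do H14a and H14b, the amino hydrogens, sit beside along the way? The distance H14a···O7 of molecule B moves from 2.2 Å through 2.7 Å in the transition state to 4.0 Å, and H14b···O9 of molecule B reads 4.3 Å at the transition state, against 2.3 Å in the first minimum and 2.3 Å in the second minimum. At the saddle point the dihedral angle C12-C15-C10-O7 of molecule B comes to 120°; it is about 100° in the first minimum and about -100° in the second minimum, and a turn about C15-C10 of molecule B comes with the motion.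

One transition state was computed per molecule, and others may exist. All of these geometries come from that single search on each drawing. The potential imitates ωB97M-V in def2-TZVPD. That leaves the energy ledger for the two turns. Numbers mean gas-phase electronic energy, counted from the first minimum. Side by side, the computation gives an 11.8 kcal/mol barrier for molecule A and a 19.4 kcal/mol barrier for molecule B. One starting conformer of each molecule was followed. The end minus the start of molecule A comes to 0.5 kcal/mol, and the two count as level. The end of molecule B lies 6.7 kcal/mol above the start. The ledger also gives 12.7 kcal/mol for the reverse step of molecule B. The barrier of molecule B is 7.6 kcal/mol higher than that of molecule A.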